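As drawn in `COC(=O)[N-:3][N+:6](C)=[CH2:5].C[Se][CH:8]=[CH2:9]>>COC(=O)[N:3]1[N:6](C)[CH2:5][C@@H:8]([Se]C)[CH2:9]1`, a methoxycarbonyl group sits on N3 and a methyl group on N6, C5 is a methylene end, a methylseleno group sits on C8, and C9 is the methylene end of the alkene.

As drawn, from left to right, this step is a 1,3-dipolar cycloaddition of an azomethine imine to an alkene.

The azomethine imine is a neutral molecule with separated formal charges: N3 carries the negative charge, N6 carries the positive charge, and N6 is joined to C5 by a double bond. The alkene has its double bond between C8 and C9, and its selenium atom links C8 to a methyl group. The product is one neutral molecule, a saturated five-membered ring with two neighbouring nitrogen atoms and no formal charges. On the product side, C5-C8 forms between the methylene end of the azomethine imine and the selenium-bearing carbon, and N3-C9 forms between the methoxycarbonyl-bearing nitrogen and the methylene end of the alkene. Both double bonds of the reacting units are gone: C5-N6 drops to a single bond, and C8-C9 drops to a single bond. No atom leaves either reactant. In the product, C5 and C9 are ring methylene groups, and C8, bearing one hydrogen and the methylseleno group, is the one stereocentre drawn.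

The energies are electronic, in the gas phase; one set of geometries, optimised at B3LYP-D3(BJ)/def2-SVP, serves both levels; each reaction energy is taken between the separate, relaxed molecules of the two sides. This step's reaction energy is -41.2 kcal/mol at B3LYP/def2-SVP and -48.3 kcal/mol at B3LYP-D3(BJ)/def2-SVP; the shift is -7.1 kcal/mol. Within the class, over 238 counted steps, the median shift is -8.8 kcal/mol and eight of ten fall between -10.7 kcal/mol and -7.3 kcal/mol; this step, one of those counted, lies over that span. For a further step in this class, the reaction energy at B3LYP-D3(BJ)/def2-SVP is estimated as the one at B3LYP/def2-SVP less 8.8 kcal/mol, with a margin of 1.9 kcal/mol, as far as that span reaches from the median; what the margin covers is the shift's spread among the counted steps, not the error of either level. Applied to this step, the rule turns -41.2 kcal/mol into -50.0 kcal/mol (less 8.8 kcal/mol); at B3LYP-D3(BJ)/def2-SVP the calculation gives -48.3 kcal/mol; the two values lie 1.7 kcal/mol apart, inside the margin; a step beyond the span's end nearer the median can still lie inside the margin, which is the span's longer side.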